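`C[C:8](C)=[C:5]([OH:3])/[C:2](O)=C\N`

Notes to self on a carbon shift. Bond bookkeeping to start: C2-C8 forms and C5-C2 breaks. In the reactant `C[C:8](C)=[C:5]([OH:3])/[C:2](O)=C\N`, C2 carries a hydroxyl group and is bonded to C5; C5 carries the hydroxyl oxygen O3 and is double-bonded to C8, the carbon with the two methyl groups. In the product `[H]/[O+:3]=[C-:5]\[C:8](C)(C)/[C:2](O)=C\N`, C2 sits on C8, which now holds four carbon neighbours. The whole enol-enamine arm built on C2 has hopped from one carbon to the one next door.

What is left at C5? As drawn, C5-C8 drops to a single bond. As drawn again, C5-O3 rises to a double bond. C5 ends with only two neighbours, O3 and C8, and a formal negative charge, and O3 keeps its hydrogen and takes a formal positive charge. The reactant has no formal charges at all.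

At the saddle point C2, C5 and C8 form a three-membered ring of reacting atoms. The bond from C5 to O3 lies outside that ring.

Bookkeeping before any energy: barriers are counted from the minimum at the reactant end of the path; unless something else is named they are given in electronic energy, in the gas phase, at B3LYP-D3(BJ)/def2-SVP. The saddle point and the minima on both sides were optimised at that level, and each other level is a single point on those geometries.

Open questions for later reading. How high is the barrier of a shift that leaves a two-coordinate carbon? How far does the number differ once the dispersion term is taken out of the geometry's own level? What do the two triple-zeta levels do to it?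

Shifts, one level after another. Starting with the same basis set, going from B3LYP-D3(BJ)/def2-SVP to B3LYP/def2-SVP//B3LYP-D3(BJ)/def2-SVP, in electronic energy in the gas phase, moves the barrier, counted from the minimum at the reactant end of the path, by 0.4 kcal/mol, which counts as about the same. Next level: going from B3LYP-D3(BJ)/def2-SVP to M06-2X/def2-TZVP//B3LYP-D3(BJ)/def2-SVP, in electronic energy in the gas phase, raises the barrier, counted from the minimum at the reactant end of the path, by 1.5 kcal/mol. And then going from B3LYP-D3(BJ)/def2-SVP to ωB97M-V/def2-TZVP//B3LYP-D3(BJ)/def2-SVP, in electronic energy in the gas phase, moves the barrier, counted from the minimum at the reactant end of the path, by 0.8 kcal/mol, which counts as about the same.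

Now the barriers themselves, same order of levels: on the geometries optimised at B3LYP-D3(BJ)/def2-SVP, the saddle point's and those of the minima on both sides, the barrier in electronic energy above the minimum at the reactant end of the path in the gas phase comes to 62.4 kcal/mol at B3LYP-D3(BJ)/def2-SVP, 62.8 kcal/mol at B3LYP/def2-SVP, 63.9 kcal/mol at M06-2X/def2-TZVP and 63.3 kcal/mol at ωB97M-V/def2-TZVP.

Reaction energies get their own paragraph. How costly is the charge-separated product against the neutral reactant? The geometry's own level yields a reaction energy in electronic energy between the minima at the two ends of the path at B3LYP-D3(BJ)/def2-SVP in the gas phase that comes to 52.1 kcal/mol. With the dispersion term left out, the computed result is a reaction energy in electronic energy between the minima at the two ends of the path at B3LYP/def2-SVP//B3LYP-D3(BJ)/def2-SVP in the gas phase that comes to 53.1 kcal/mol. The next single points return a reaction energy in electronic energy between the minima at the two ends of the path at M06-2X/def2-TZVP//B3LYP-D3(BJ)/def2-SVP in the gas phase that comes to 52.5 kcal/mol. The final entry is a reaction energy in electronic energy between the minima at the two ends of the path at ωB97M-V/def2-TZVP//B3LYP-D3(BJ)/def2-SVP in the gas phase that comes to 49.3 kcal/mol.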